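`O=[N+]([O-])/[CH:1]=[CH:8]/[CH:7]=[CH2:2].c1cncc(C[CH:3]=[O:6])c1`

Look at the ends of the chain. C1 carries the nitro group and sits next to C8, while C2 is a plain methylene end. On the other partner, the aldehyde carbon C3 holds O6 and a methylene group joined to the pyridine ring. The reaction as drawn is `O=[N+]([O-])/[CH:1]=[CH:8]/[CH:7]=[CH2:2].c1cncc(C[CH:3]=[O:6])c1>>O=[N+]([O-])[C@H:1]1[CH:8]=[CH:7][CH2:2][O:6][C@H:3]1Cc1cccnc1`. As drawn, from left to right, this step is a hetero-Diels-Alder reaction of a diene with a heterodienophile.

C1-C3 forms and C2-O6 forms, which closes a six-membered ring. C3-O6 drops to a single bond, C1-C8 and C7-C2 drop to single bonds, and C8-C7 rises to a double bond. At the transition state the reacting atoms form a ring of six atoms, and the shape is endo.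

The forecaster reasoned that the nitro group made the diene electron poor. It expected the aldehyde oxygen to supply electrons to C2. The forecaster judged the aldehyde a weak supplier, and it reasoned that carbonyl groups were reluctant partners because a strong carbon-oxygen pi bond had to be given up. These costs should decide the height of the barrier. For the overall energy the forecaster reasoned that two pi bonds would be traded for two sigma bonds. It expected the nitro group to lose its conjugation on a saturated carbon, and that loss should shrink the driving force. The step should still release energy.

How high is the saddle point? The setting, unless another is named: electronic energy, ωB97M-V/def2-TZVP//B3LYP-D3(BJ)/def2-SVP, the gas phase, with a barrier measured from the separated molecules. The calculation finds a barrier of 20.7 kcal/mol at ωB97M-V/def2-TZVP//B3LYP-D3(BJ)/def2-SVP in the gas phase, in electronic energy, above the separated molecules. The blind forecast of 26.0 kcal/mol for the barrier in electronic energy above the separated molecules at ωB97M-V/def2-TZVP//B3LYP-D3(BJ)/def2-SVP in the gas phase turned out 5.3 kcal/mol too high. With zero-point energy the figure is a barrier of 23.3 kcal/mol at ωB97M-V/def2-TZVP//B3LYP-D3(BJ)/def2-SVP in the gas phase, in electronic energy with zero-point energy, above the separated molecules. Enthalpy gives a barrier of 22.2 kcal/mol at ωB97M-V/def2-TZVP//B3LYP-D3(BJ)/def2-SVP in the gas phase, in enthalpy, above the separated molecules.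

The free energy of activation is the difference in free energy between the transition state and the starting point, the quantity that sets the rate of a step. The harmonic treatment comes to a barrier of 37.7 kcal/mol at ωB97M-V/def2-TZVP//B3LYP-D3(BJ)/def2-SVP in the gas phase, in free energy (harmonic, 1 atm), above the separated molecules. Treating the low modes after Grimme gives a barrier of 38.4 kcal/mol at ωB97M-V/def2-TZVP//B3LYP-D3(BJ)/def2-SVP in the gas phase, in free energy (low modes after Grimme, 1 atm), above the separated molecules. Moving to the other standard state leaves a barrier of 35.8 kcal/mol at ωB97M-V/def2-TZVP//B3LYP-D3(BJ)/def2-SVP in the gas phase, in free energy (harmonic, 1 M), above the separated molecules and, with the Grimme treatment, a barrier of 36.5 kcal/mol at ωB97M-V/def2-TZVP//B3LYP-D3(BJ)/def2-SVP in the gas phase, in free energy (low modes after Grimme, 1 M), above the separated molecules.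

All of these count from the separated molecules. The two partners can also sit together as a complex, the minimum at the reactant end of the path. The other count gives a barrier of 28.2 kcal/mol at ωB97M-V/def2-TZVP//B3LYP-D3(BJ)/def2-SVP in the gas phase, in electronic energy, above the complex of the two partners. Beside it stands a barrier of 31.8 kcal/mol at ωB97M-V/def2-TZVP//B3LYP-D3(BJ)/def2-SVP in the gas phase, in free energy (low modes after Grimme, 1 atm), above the complex of the two partners. Counted from the complex of the two partners the barrier in electronic energy at B3LYP-D3(BJ)/def2-SVP in the gas phase is 10.4 kcal/mol higher than counted from the separated molecules. One caution: in a basis of this size each partner borrows the other's basis functions once the two are close, which lowers the complex and the transition state by a few kcal/mol against the separated molecules (basis-set superposition).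

Where does the step lead? The step has a -27.8 kcal/mol reaction energy at ωB97M-V/def2-TZVP//B3LYP-D3(BJ)/def2-SVP in the gas phase, in electronic energy, between the separate, relaxed molecules of the two sides. The blind forecast of -23.0 kcal/mol for the reaction energy in electronic energy between the separate, relaxed molecules of the two sides at ωB97M-V/def2-TZVP//B3LYP-D3(BJ)/def2-SVP in the gas phase turned out 4.8 kcal/mol too high. The path has a -16.0 kcal/mol reaction energy at ωB97M-V/def2-TZVP//B3LYP-D3(BJ)/def2-SVP in the gas phase, in electronic energy, between the minima at the two ends of the path. The path also has a -13.3 kcal/mol reaction energy at B3LYP-D3(BJ)/def2-SVP in the gas phase, in electronic energy, between the minima at the two ends of the path.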